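Both paths begin from the same two molecules, the nitrile ylide `[CH:6]#[N+:9][CH2-:4]` and the alkene `C[C:3](C=O)=[CH2:2]`. The ylide offers two carbon ends joined through N9: the methine carbon C6, with one hydrogen, and the methylene carbon C4, with two. The alkene offers C2, a terminal methylene carbon, and C3, which carries a methyl group and an aldehyde group. Whichever way the partners meet, two new carbon-carbon bonds form in the same step, C6-N9 goes from a triple to a double bond, and C2-C3 drops to a single bond. Each product, as drawn, is a five-membered ring with one carbon-nitrogen double bond and a quaternary carbon bearing the methyl and aldehyde groups.

The fork lies in which end of the ylide meets which end of the alkene. Each ylide carbon can bond to either alkene carbon, and the two pairings give two paths. In path 1, C6-C2 forms and C4-C3 forms: `[CH:6]#[N+:9][CH2-:4].C[C:3](C=O)=[CH2:2]>>C[C@:3]1(C=O)[CH2:4][N:9]=[CH:6][CH2:2]1`. The ring of the product `C[C@@:3]1(C=O)[CH2:2][CH:6]=[N:9][CH2:4]1` runs C3, C4, N9, C6, C2, and its quaternary carbon C3 is bonded to two methylene ring carbons. In path 2, C6-C3 forms and C4-C2 forms: `[CH:6]#[N+:9][CH2-:4].C[C:3](C=O)=[CH2:2]>>C[C@@:3]1(C=O)[CH:6]=[N:9][CH2:4][CH2:2]1`. The ring of the product `C[C@@:3]1(C=O)[CH:6]=[N:9][CH2:4][CH2:2]1` runs C3, C6, N9, C4, C2, and here C3 is bonded directly to the carbon of the carbon-nitrogen double bond. The calculation describes the aldehyde carbonyl group as s-trans to the reacting C2-C3 double bond in both transition states.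

Three questions are open. How close have the reacting carbons come at each saddle point? How high is each barrier above the separated partners? And in what do the two transition states differ? For the description of these structures, one convention is needed: by bond order is meant the Wiberg bond order in the IAO basis, by charge the IAO charge, at B3LYP-D3(BJ)/def2-SVP.

Following path 1 from the separated partners, the optimised structure of the saddle point has 2.30 Å for C6-C2 and 2.69 Å for C4-C3 at the transition state of path 1. Along path 2, the corresponding structure shows 2.54 Å for C6-C3 and 2.37 Å for C4-C2 at the transition state of path 2.

Next comes the height of each barrier. Unless something else is named, an energy here is an electronic energy at ωB97M-V/def2-TZVP on geometries from B3LYP-D3(BJ)/def2-SVP in the gas phase, and a barrier is counted from the separated molecules. Set side by side in the calculation, from path 1 to path 2 the barrier in electronic energy above the separated molecules at ωB97M-V/def2-TZVP//B3LYP-D3(BJ)/def2-SVP in the gas phase goes up by 1.1 kcal/mol, from 2.7 kcal/mol to 3.8 kcal/mol. Path 1 is favoured over path 2, of the paths computed.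

Where, then, do the two structures part company? One question is their position along the reaction coordinate: the transition state is early in both paths. Another concerns the two new bonds within each structure: which of them spans the greater distance? C4-C3 at the transition state of path 1, 2.69 Å, is longer than C6-C2, 2.30 Å, and C4-C2 at the transition state of path 2, 2.37 Å, is shorter than C6-C3, 2.54 Å.

The charges come next, beginning with the ylide carbons. On that side, the two paths are about the same in the charge on C6 and the charge on C4, all at the transition state. The carbons of the alkene remain, each of which meets a different ylide end in the two paths. The optimised structure of path 1 has a charge of -0.25 e on C2 at the transition state of path 1 and a charge of -0.07 e on C3. Path 2 has a charge of -0.29 e on C2 at the transition state of path 2 and a charge of -0.03 e on C3.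

Now the two products, each set against the separated partners. The reaction energy in electronic energy between the separate, relaxed molecules of the two sides at ωB97M-V/def2-TZVP//B3LYP-D3(BJ)/def2-SVP in the gas phase on path 2, -71.4 kcal/mol, is higher than that on path 1, -72.7 kcal/mol.

The method used for the geometries supplies a second pair of barriers for the same saddle points. The barrier in electronic energy above the separated molecules at B3LYP-D3(BJ)/def2-SVP in the gas phase on path 2, 0.9 kcal/mol, is higher than that on path 1, -0.7 kcal/mol.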